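`F[B-:6](F)([CH2:3][CH:1]=[CH2:8])[N+:7](C1CCCC1)=[CH2:9]`

The ring in which the bonds change at the saddle point of this step holds six reacting atoms; going round it, one meets B6, C3, C1, C8, C9 and N7. The reaction as drawn is `F[B-:6](F)([CH2:3][CH:1]=[CH2:8])[N+:7](C1CCCC1)=[CH2:9]>>F[B:6](F)[N:7](C1CCCC1)[CH2:9][CH2:8][CH:1]=[CH2:3]`. As drawn, from left to right, this step is a transfer of the allyl group from boron to the imine carbon within the adduct of an allylborane with an imine, over a ring of six, giving an aminoborane.

In the reactant, B6 carries two fluorine atoms, the allyl group through C3, and the nitrogen N7. Boron bears the formal negative charge and N7 the formal positive charge. N7 also holds a cyclopentyl group and is double-bonded to the methylene carbon C9. The terminal alkene carbon of the allyl group, C8, is the atom that reaches C9: the new bond C8-C9 forms, and C3-B6 breaks. C1-C3 rises to a double bond, C8-C1 drops to a single bond, and N7-C9 drops to a single bond. The allyl chain thus ends up on C9, joined through C8, with its alkene now at the C3 end.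

The saddle point and the minima on both sides were optimised at B3LYP-D3(BJ)/def2-SVP in the gas phase; every other level is a single point on those structures. At the saddle point the ring is a boat: its six atoms lie roughly as in the boat form of cyclohexane, not as in its chair form. How high is the barrier to this transfer, what is the reaction energy, and how far do these numbers differ from level to level?

Here the level is B3LYP-D3(BJ)/def2-SVP in the gas phase, energies are told in electronic energy and a barrier is measured from the reactant at its lowest located minimum, save where something else is named. The calculation gives a barrier of 13.8 kcal/mol at B3LYP-D3(BJ)/def2-SVP in the gas phase, in electronic energy, above the reactant at its lowest located minimum. A single point with a different basis set yields a barrier of 13.8 kcal/mol at B3LYP-D3(BJ)/6-31G(d)//B3LYP-D3(BJ)/def2-SVP in the gas phase, in electronic energy, above the reactant at its lowest located minimum. The two remaining levels use a second functional and differ from each other in basis set. One of them yields a barrier of 15.9 kcal/mol at M06-2X/6-31G(d)//B3LYP-D3(BJ)/def2-SVP in the gas phase, in electronic energy, above the reactant at its lowest located minimum. The other arrives at a barrier of 17.2 kcal/mol at M06-2X/6-311+G(d,p)//B3LYP-D3(BJ)/def2-SVP in the gas phase, in electronic energy, above the reactant at its lowest located minimum.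

Now the reaction energies, taken in the same sequence of levels. Passing from reactant to product, the structures give a -23.1 kcal/mol reaction energy at B3LYP-D3(BJ)/def2-SVP in the gas phase, in electronic energy, between the reactant and the product, each at its lowest located minimum. Next in the sequence stands a -23.4 kcal/mol reaction energy at B3LYP-D3(BJ)/6-31G(d)//B3LYP-D3(BJ)/def2-SVP in the gas phase, in electronic energy, between the reactant and the product, each at its lowest located minimum. The second functional opens with a -24.5 kcal/mol reaction energy at M06-2X/6-31G(d)//B3LYP-D3(BJ)/def2-SVP in the gas phase, in electronic energy, between the reactant and the product, each at its lowest located minimum. The series closes with a -22.6 kcal/mol reaction energy at M06-2X/6-311+G(d,p)//B3LYP-D3(BJ)/def2-SVP in the gas phase, in electronic energy, between the reactant and the product, each at its lowest located minimum.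

How far does the barrier at each single point lie from the barrier at the level of the geometry? Taken in the sequence above, going from B3LYP-D3(BJ)/def2-SVP to B3LYP-D3(BJ)/6-31G(d)//B3LYP-D3(BJ)/def2-SVP, in electronic energy in the gas phase, moves the barrier, counted from the reactant at its lowest located minimum, by 0.0 kcal/mol: the two values count as about the same. Next, going from B3LYP-D3(BJ)/def2-SVP to M06-2X/6-31G(d)//B3LYP-D3(BJ)/def2-SVP, in electronic energy in the gas phase, raises the barrier, counted from the reactant at its lowest located minimum, by 2.1 kcal/mol. Finally, going from B3LYP-D3(BJ)/def2-SVP to M06-2X/6-311+G(d,p)//B3LYP-D3(BJ)/def2-SVP, in electronic energy in the gas phase, raises the barrier, counted from the reactant at its lowest located minimum, by 3.4 kcal/mol.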